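In `C[O:2][C:9](C)(C)[C@H:8](O)[C:3]#N>>C[C:9](C)=[CH:8]O.C[O:2][C:3]#N`, O2-C3 forms, and C8-C3 and C9-O2 break. In this step a carbon-oxygen bond forms, a carbon-carbon bond breaks, a carbon-oxygen bond breaks and a carbon-carbon single bond becomes a double bond; the steps of its class, steps that start from one molecule, taken from two public data sets and computed anew, all share this pattern of bonds between the same elements. Of a structure only the changing bonds, and which of them have an atom in common, decide on membership; 10 non-hydrogen atoms is the largest member's size.

The starting material, `C[O:2][C:9](C)(C)[C@H:8](O)[C:3]#N`, is a single molecule built on two neighbouring carbons, C9 and C8. C9 carries two methyl groups, the methoxy oxygen O2 and C8. C8 carries one hydrogen, a hydroxyl group, the cyano carbon C3 and C9, and it is the stereocentre as drawn. C3 is triply bonded to the nitrogen of the cyano group. O2 also bears the methyl group of the methoxy unit. The new bond links the methoxy oxygen to the cyano carbon. C8-C3 breaks, which takes the cyano group off the carbon bearing the hydroxyl group. C9-O2 breaks, which takes the methoxy oxygen off the carbon bearing the two methyl groups. C9-C8 rises to a double bond. At the saddle point the reacting atoms O2, C3, C8 and C9 make a ring of four atoms. Two molecules come out of the one: the enol `C[C:9](C)=[CH:8]O`, where C8 now bears its hydrogen and hydroxyl group on the new double bond and C9 its two methyl groups, and methyl cyanate `C[O:2][C:3]#N`, where O2 now links the methyl group to the cyano carbon C3.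

Measured from the minimum at the reactant end of the path, the two barriers share one level, B3LYP-D3(BJ)/def2-SVP, which also gave geometries and harmonic frequencies; the gas counts as ideal, 1 atm, 298.15 K; in this class one molecule passes through the saddle point. From electronic to Gibbs free energy a barrier adds three changes: zero-point energy, thermal enthalpy, and entropy times minus the temperature. In free energy the barrier of this step reads 57.3 kcal/mol, in electronic energy 59.5 kcal/mol: they differ by the correction, -2.2 kcal/mol. Counted over 325 of the class's steps, the correction has a median of -2.8 kcal/mol; the middle four fifths reach from -4.6 kcal/mol to -1.5 kcal/mol; the step told here lies inside that range. Taking 2.8 kcal/mol off the electronic barrier of each of these steps gave the one in free energy to within 1.8 kcal/mol in at least four cases in five: the margin to keep. Checked on this step itself: 56.7 kcal/mol from the rule, 57.3 kcal/mol from the calculation, a distance of 0.6 kcal/mol, inside the margin.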